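The question is how the step `CC(=O)[C@:9](C(C)C)([C:8](=[O:7])[O-:5])[N+:2](=O)[O-]>>CC(=O)[C:9](C(C)C)=[N+:2]([O-])[O-].[C:8](=[O:7])=[O:5]` runs along its path, where its transition state lies and how high its barrier is.

At the reactant end of the path stands the anion `CC(=O)[C@:9](C(C)C)([C:8](=[O:7])[O-:5])[N+:2](=O)[O-]`, with C8-C9 intact. C9 is a stereocentre and carries four groups: an acetyl group, an isopropyl group, a nitro group through N2 and a carboxylate group through C8. C8 holds O5, drawn singly bonded with a negative formal charge, and O7, drawn with a double bond. N2 bears a positive formal charge, with one doubly bonded oxygen and one singly bonded oxygen that has a negative formal charge.

The step drawn here, read from left to right, is a loss of carbon dioxide from a nitroacetate anion.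

The right-hand side holds two species, `CC(=O)[C:9](C(C)C)=[N+:2]([O-])[O-]` and `[C:8](=[O:7])=[O:5]`. The first keeps the acetyl group, the isopropyl group and N2 on C9, which now has three neighbours. The second is built from C8, O5 and O7. As drawn, one bond breaks, C8-C9. O5-C8 rises to a double bond, and C9-N2 rises to a double bond. N2 then carries two singly bonded oxygens, each with a negative formal charge.

For what comes now, the setting, unless another is named: electronic energy, B3LYP-D3(BJ)/ma-def2-SVP (with p functions on hydrogen), a conductor-like polarizable continuum model of water, with a barrier measured from the minimum at the reactant end of the path; the geometries were optimised in that medium too. For the bonds, the bond orders are of Wiberg's kind, in the IAO basis.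

The bond to look at is C8-C9, the link between C9 and the carboxylate carbon. 5% into the stretch of the path in which the bonds change, the electronic energy at B3LYP-D3(BJ)/ma-def2-SVP (with p functions on hydrogen) in a conductor-like polarizable continuum model of water stands at 1.8 kcal/mol above the minimum at the reactant end of the path; C8-C9 is 1.68 Å long (bond order 0.76).

Where along the stretch is C8-C9 at the middle of its change? C8-C9 is half changed at 44% of the stretch of the path in which the bonds change.

Where does the transition state lie? 48% of that stretch lies before the transition state.

How far has the bond change come at the transition state? Judged by how far the bond change has come at the transition state, 55% (under 40% early, over 60% late), the transition state is central; the per cent of the stretch says where it lies on the way, which is another measure. The path has a single stage. The shape of the transition state is s-trans: the non-reacting carbonyl group on C9 has its oxygen on the side of its bond to C9 away from the forming double bond C9-N2.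

Back to C8-C9, with C8 still carrying O5 and O7. 50% into the stretch of the path in which the bonds change, the electronic energy at B3LYP-D3(BJ)/ma-def2-SVP (with p functions on hydrogen) in a conductor-like polarizable continuum model of water stands at 6.5 kcal/mol above the minimum at the reactant end of the path; C8-C9 is 2.10 Å long (bond order 0.34). From the point at 50% of that stretch the energy has 10.7 kcal/mol yet to fall to the minimum at the product end of the path. The calculated step has a reaction energy of -4.2 kcal/mol between the minima at the two ends of the path, in electronic energy at B3LYP-D3(BJ)/ma-def2-SVP (with p functions on hydrogen) in a conductor-like polarizable continuum model of water.

How high is the barrier? The calculation gives a barrier of 6.6 kcal/mol above the minimum at the reactant end of the path, in electronic energy at B3LYP-D3(BJ)/ma-def2-SVP (with p functions on hydrogen) in a conductor-like polarizable continuum model of water. Beside it stands a barrier of 10.2 kcal/mol above the minimum at the reactant end of the path, in electronic energy at ωB97M-V/def2-TZVP//B3LYP-D3(BJ)/ma-def2-SVP (with p functions on hydrogen) in a conductor-like polarizable continuum model of water.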